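In `[Cl:7][C:4][Cl:3].C[Si](C)(C)CC[C:5]#[CH:1]>>C[Si](C)(C)CC[C:5]1=[CH:1][C@:4]1([Cl:7])[Cl:3]`, the bonds to be made are C4-C1 and C4-C5, and none has to be broken outright. The step drawn here, read from left to right, is an addition of a singlet carbene to an alkyne (a cyclopropene forms). Both new bonds start from the same carbon, C4, of the carbene. No atom leaves either molecule, and every atom of the two reactants is found in the product. Between the alkyne carbons the drawn bond changes its order: C1-C5 is a triple bond in the alkyne and a double bond in the product. The carbene is dichlorocarbene, `[Cl:7][C:4][Cl:3]`: C4 carries the two chlorine atoms Cl7 and Cl3 and has no other neighbour, so it is a neutral, two-coordinate carbon with no hydrogen. The alkyne, `[CH:1]#[C:5]CC[Si](C)(C)C`, is terminal. Its end carbon C1 bears one hydrogen. Its inner carbon C5 bears a chain of two methylene groups, and the second methylene group is attached to a silicon atom that carries three methyl groups. The two alkyne carbons thus carry different groups, a hydrogen on C1 and the carbon chain on C5, and C4 becomes bonded to both of them. No formal charge is drawn on any atom of either reactant or of the product. In the product a three-membered carbon ring joins C1, C4 and C5, with the double bond inside the ring. C4 now has four single bonds, to C1, C5, Cl7 and Cl3. The geometries come from B3LYP-D3(BJ)/def2-SVP; the barriers, electronic energies in the gas phase, count from the complex of the two partners. The barriers here count from the complex to which the two molecules first bind: at B3LYP-D3(BJ)/def2-SVP it lies 6.0 kcal/mol below them, and from them the barrier would read -2.4 kcal/mol, a negative number. Keep basis-set superposition in mind: with a double-zeta basis, partners that sit close use each other's basis functions, so the complex and the saddle point both come out a few kcal/mol too low relative to the separated molecules. The barrier of this step: 3.6 kcal/mol at B3LYP-D3(BJ)/def2-SVP; 6.4 kcal/mol at ωB97M-V/def2-TZVP; the move, +2.8 kcal/mol. For that change the class's median is +3.5 kcal/mol over 111 steps computed alike; eight of ten lie between +2.4 kcal/mol and +5.5 kcal/mol; this step lies inside that span. For a next step of this class computed alike: add the class's median to the barrier at B3LYP-D3(BJ)/def2-SVP and allow for 2.0 kcal/mol: in eight of ten or more of these steps the sum lay that near the barrier at ωB97M-V/def2-TZVP. On this step itself 3.6 kcal/mol with the median added gives 7.1 kcal/mol, 0.7 kcal/mol from the 6.4 kcal/mol at ωB97M-V/def2-TZVP: within that allowance; with nothing added the two barriers lie 2.8 kcal/mol apart; this step is itself among the 111 steps counted.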